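I start from the drawing. `Cc1ccc2c(c1)nc(C)[n:7]2[C@@H:2]1[C@@H:3]([O:8]C)[CH2:9][N:6]([CH2:1]CCc2cccc(NC(=O)C3CC3)c2)[CH2:5][CH2:4]1` I begin at the far end, at the cyclopropane. It carries an amide carbonyl, and the amide nitrogen sits on a benzene ring. A propyl chain leaves that ring, meta to the amide, and I follow it down. Its last carbon, C1, lands on N6, the nitrogen of a piperidine. From N6 I walk the ring: C5, C4, C2, C3, C9, and back to N6. C2 holds N7 of a benzimidazole. That benzimidazole has a methyl group on its benzene ring and another on the carbon between its nitrogens. C3 holds O8, the oxygen of a methoxy group. The substituted carbons are neighbours, joined as C2-C3.

The motion is a piperidine ring leaving its chair. I set the chain and the benzimidazole aside and watch the ring atoms. The source of both geometries and energies is OrbMol v2 (a neural network potential).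

The drawing leaves me questions. How do the groups stand on the ring? Which shape does the ring reach? What happens at N6 along the way? How far does the ring pucker at the top of the climb? What does the climb cost?

O8 on C3 is equatorial, C1 on N6 is axial and N7 on C2 is equatorial in the starting chair. A chair with an axial group need not be the lower of the ring's two chairs. The ring begins as a chair and ends as a twist-boat. In the chair the sum of the three bond angles at N6 is about 335°, at the saddle point 338°, in the twist-boat about 330°. The total pucker of the ring reads 0.55 Å in the transition state, against 0.56 Å in the chair and 0.75 Å in the twist-boat.

The potential imitates ωB97M-V/def2-TZVPD. I turn now to the energies. Counting starts at the starting form, in gas-phase electronic energy. The climb out of the chair costs a 10.5 kcal/mol barrier. The path began from one initial conformer. The second minimum sits 6.8 kcal/mol above the first. From there I read 3.7 kcal/mol for the reverse step. This is the first leg of a ring inversion; the way on to the other chair was not computed.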